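A step to reread later: `COC[N:7]=[N+:6]=[N-:2].O=[N+]([O-])[C:4]1=[CH:3]CCC1>>COC[N:7]1[N:6]=[N:2][C@@H:3]2CCC[C@:4]12[N+](=O)[O-]`. The forecaster thought first of the nitro group on C4. It reasoned that this group would make the alkene strongly electron-poor. The main interaction should then be donation from the azide into the alkene.

The step drawn here, read from left to right, is a 1,3-dipolar cycloaddition of an azide to an alkene.

Partner A is `COC[N:7]=[N+:6]=[N-:2]`, which bears N2, N6 and N7, and partner B is `O=[N+]([O-])[C:4]1=[CH:3]CCC1`, which bears C3 and C4. Reading the drawing before anything else: N7 carries the methoxymethyl group and sits at one end of the nitrogen chain, N6 is the middle atom, and N2 is the other end. C3 carries one hydrogen. C4 carries the nitro group and is joined to C3 by the double bond of a five-membered carbocycle. The drawing has two new bonds, N7-C4 and N2-C3, and they close a five-membered ring of N7, N6, N2, C3 and C4, fused to the carbocycle. C4-C3 drops to a single bond, and N7-N6 drops to a single bond. In the product N6 and N2 share a double bond, and N7 is bonded to N6, C4 and the methoxymethyl carbon.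

Back to the forecaster, who had only this to go on. The forecaster mistakenly reasoned that N2 would carry the largest share of the donor orbital of the azide, which in fact is largest on the substituted nitrogen, N7. It also reasoned that the acceptor orbital of the alkene would lie mainly on C3, the carbon beta to the nitro group. That supposed pairing should put N2-C3 ahead at the saddle point, with N7-C4 lagging. The forecaster expected a further delay at N7-C4 because C4 would end up fully substituted and bearing the nitro group. It pictured a clearly uneven transition state.

The height of the barrier came from weighing opposing effects. The forecaster reasoned that the electron-poor alkene should lower the barrier relative to a plain cycloalkene. It also argued that an alkyl azide would be only a modest donor and that the carbon bearing the nitro group would be hard to reach.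

Then the position of the saddle point. The forecaster expected the exothermic trade of two pi bonds for two sigma bonds to pull the saddle point toward the reactants. It reasoned that the uneven progress of the bonds should keep the saddle point from being very early. It concluded that the transition state would be central.

Now the structures from the calculation. The path runs in one stage, and the saddle point has a single imaginary frequency of 389i cm-1. The optimised structure has N7-C4 measuring 2.14 Å at the transition state. The forecast of 2.45 Å for N7-C4 proved 0.31 Å too long. At the other end of the new ring, the same structure has N2-C3 measuring 2.05 Å. For this bond, the forecast of 2.10 Å for N2-C3 proved 0.05 Å too long, which counts as a hit. For scale, the closed ring has N7-C4 measuring 1.44 Å at the product end of the path and N2-C3 measuring 1.48 Å.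

A second measure comes next: charges are IAO charges and bond orders are Wiberg bond orders in the IAO basis, at B3LYP-D3(BJ)/def2-SVP. The saddle point shows an N7-C4 bond order of 0.30 at the transition state and an N2-C3 bond order of 0.41. Along the azide chain and the alkene carbons it shows an N7-N6 bond order of 1.45, an N6-N2 bond order of 2.05 and a C4-C3 bond order of 1.42. N7-C4 stands at 30% of its change in bond order, and N2-C3 stands at 42% of its change in bond order. The two forming bonds have made 36% of their change in bond order on average, with a synchronicity of 0.84 at the transition state. On the place of the saddle point along the path, the blind forecast that the transition state would be central does not hold: the saddle point is early.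

Energies next. Unless the sentence names something else, read every energy as electronic energy at ωB97M-V/def2-TZVP on geometries from B3LYP-D3(BJ)/def2-SVP in the gas phase and every barrier as measured from the separated molecules. Turning to the orbitals of the two partners, the gap from the HOMO of partner B to the LUMO of partner A at B3LYP-D3(BJ)/def2-SVP, 6.8 eV, is larger than the gap from the HOMO of partner A to the LUMO of partner B at B3LYP-D3(BJ)/def2-SVP, 4.9 eV. Bending each partner into shape has its price: the electronic distortion energy of partner B at B3LYP-D3(BJ)/def2-SVP in the gas phase, 8.9 kcal/mol, is smaller than that of partner A, 23.6 kcal/mol. Against that stands an electronic interaction energy of -23.9 kcal/mol between the two distorted partners at the transition state at B3LYP-D3(BJ)/def2-SVP in the gas phase. The 23.6 kcal/mol of electronic energy to distort partner A, the 8.9 kcal/mol of electronic energy to distort partner B and the electronic interaction energy of -23.9 kcal/mol between them add up to the barrier of 8.6 kcal/mol in electronic energy above the separated molecules at B3LYP-D3(BJ)/def2-SVP in the gas phase.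

The medium is worth a line as well. At B3LYP-D3(BJ)/def2-SVP, in electronic energy, the SMD (solvation model based on density) continuum model of acetonitrile in place of the gas phase raises the barrier, counted from the separated molecules, by 1.9 kcal/mol. At B3LYP-D3(BJ)/def2-SVP, in electronic energy, the SMD (solvation model based on density) continuum model of toluene in place of the gas phase moves the barrier, counted from the separated molecules, by 0.9 kcal/mol: the two values count as about the same.

Across the whole step the calculation has a reaction energy that comes to -37.4 kcal/mol in electronic energy between the separate, relaxed molecules of the two sides at ωB97M-V/def2-TZVP//B3LYP-D3(BJ)/def2-SVP in the gas phase.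

Last, the height of the saddle point. One set of structures, the saddle point and the minima on both sides as optimised at B3LYP-D3(BJ)/def2-SVP, gives a barrier in electronic energy above the separated molecules in the gas phase of 8.6 kcal/mol at B3LYP-D3(BJ)/def2-SVP, 18.7 kcal/mol at B3LYP/6-31G(d), 18.7 kcal/mol at M06-2X/def2-TZVP, 14.4 kcal/mol at PBE0-D3(BJ)/def2-TZVP and 16.4 kcal/mol at ωB97M-V/def2-TZVP. The blind forecast of 17.0 kcal/mol for the barrier in electronic energy above the separated molecules at ωB97M-V/def2-TZVP//B3LYP-D3(BJ)/def2-SVP in the gas phase proved 0.6 kcal/mol too high, which counts as a hit.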